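`[Rh+2:5]<-1<-2<-3<-4(<-[n:4]5c(cc(c(n5Cc5ccc(Cl)cc5)=O)C(=O)O)-c5[cH:3]cc(nc5F)F)([O:6]C(C(C)(C)C)=[O:1])<-[cH]5[cH]4[cH-]3[cH]2[cH]51`

I start with the organic partner, a pyridazinone that sits on Rh5 through its ring nitrogen N4. A difluoropyridine ring hangs on the carbon next to N4, and C3 of that ring holds H3. A benzyl group with a para chlorine sits on the other ring nitrogen, beside the ring carbonyl, and a carboxylic acid sits on the carbon next to that carbonyl. Here is the step: `[Rh+2:5]<-1<-2<-3<-4(<-[n:4]5c(cc(c(n5Cc5ccc(Cl)cc5)=O)C(=O)O)-c5[cH:3]cc(nc5F)F)([O:6]C(C(C)(C)C)=[O:1])<-[cH]5[cH]4[cH-]3[cH]2[cH]51>>[Rh+2:5]<-1<-2<-3<-4<-5([c:3]6cc(nc(F)c6-c6[n:4]5n(Cc5ccc(Cl)cc5)c(=O)c(C(O)=O)c6)F)(<-[O:6]=C([OH:1])C(C)(C)C)<-[cH]5[cH-]1[cH]2[cH]4[cH]53` The ligands of Rh5 at the start include cyclopentadienyl and pivalate. By the drawing, Rh5-C3 and H3-O1 form, and C3-H3 breaks. What happens here is a carbon-hydrogen cleavage at rhodium in which a bound carboxylate takes the hydrogen. At the finish, Rh5 sits in a new ring through N4 and C3, and the pivalic acid stays on it through O6. The system is a cation with one charge, computed without a counterion. The start is the form with one arm of the carboxylate free, and the cost of getting there from the chelate is left out. Behind coordinates and energies stands a neural network potential, OrbMol v2.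

The forecaster had the drawing, the type of step and a note on the start, and no number. It reasoned that O1 was already free to swing toward H3, with no chelate to open, and that a cationic metal under a bare ring was electrophilic, so the climb looked modest. It judged the electron-poor difluoropyridine ring to make C3-H3 somewhat acidic and to strengthen the growing metal-carbon bond, while the fluorines, not adjacent to C3, added little hindrance. Its main penalty was bringing both rings toward coplanarity to close the metallacycle, with a fluorine on the other ortho position. It thought the swap of a strong metal-carboxylate bond for a metal-aryl bond and a weakly held neutral acid on O6 came out about even, a little downhill. It pictured a fairly central saddle, with the metal-carbon bond almost formed and C3-H3 well stretched.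

Now I open the calculation. OrbMol v2 was fitted to ωB97M-V/def2-TZVPD; a small network taught at this level on similar steps corrected its electronic energies. The electronic energies contain no zero-point energy, while a hydrogen moves in this step. I keep that gap in mind and take the energies. Energies are gas-phase electronic energy, counted from the starting form. I read a climb of 5.2 kcal/mol to the saddle point. The barrier is that of one initial conformer. Against the forecast I set my first verdict. The guess of 14.0 kcal/mol for the barrier was 8.8 kcal/mol too high. Then the overall energy. The end lies 22.0 kcal/mol below the start. The same profile gives a barrier that comes to 27.2 kcal/mol for the way back. For the end minus the start the forecast stood at -2.0 kcal/mol, 20.0 kcal/mol too high. Next I walk the bonds, carbon end first. Rh5-C3 reads 2.25 Å at the top, against 3.55 Å at the outset and 2.01 Å at the finish. For Rh5-C3 at the saddle the forecast was 2.20 Å, 0.05 Å too short. Now the hydrogen on its way across. C3-H3 is 1.08 Å at the outset and 1.27 Å at the top. The guess for C3-H3 in the transition structure, 1.38 Å, ended up 0.11 Å too long. I follow it to the oxygen. At the top H3-O1 is 1.41 Å, at the finish 0.97 Å. The angle C3-H3-O1 is 162° at the top. Last I check what holds the metal. At the outset Rh5-N4 is 2.16 Å, at the top 2.14 Å, at the finish 2.12 Å. At the top Rh5-O6 reads 2.05 Å; it is 1.97 Å at the outset and 2.12 Å at the finish. The angle N4-Rh5-C3 is 76° at the top and 78° at the finish. The angle O6-Rh5-C3 is 102° at the top.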